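`[N-:7]1[O:3][CH:4]=[NH+:5][C@@H:2]1[NH2:8]`

Student: In this rearrangement the amino group seems to hop from one ring carbon to the other; how does that hop look along the path, and how high is the climb?

Tutor: Start with the ring of atoms in which the bonds change. It has four members: C2, N5, C4 and the amino nitrogen N8. C2 and C4 are both bonded to N5, and N8 hangs on C2 at the start. Here is the reactant with its labels, `[N-:7]1[O:3][CH:4]=[NH+:5][C@@H:2]1[NH2:8]`, and here is the product, `[N:7]1=[CH:2][NH:5][CH:4]([NH2:8])[O:3]1`. Both are five-membered rings made of the same atoms: N7, O3, C4, N5 and C2. In the reactant N7 carries a formal negative charge and N5 a formal positive charge. The product is drawn without formal charges.

Now read off what must happen. N8-C2 breaks, and C4-N8 forms. Around these two events the drawn structure reorganises. C2-N7 rises to a double bond, and C4-N5 drops to a single bond. The amino group thus ends on the carbon next to O3.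

That leaves the open questions. Where on the path does the transition state lie? How far have the two bonds to N8 come at a given point? How high is the barrier, and where does the energy stand at the product end?

Two conventions are needed for what comes next. On the bonding side, bond orders are Wiberg bond orders in the IAO basis and charges are IAO charges. On the energy side, unless something else is named, an energy here is an electronic energy at B3LYP-D3(BJ)/def2-SVP in the gas phase, and a barrier is counted from the minimum at the reactant end of the path.

Look now at N8 and its two carbon neighbours at a point on the reactant side of the path: 25% into the stretch of the path in which the bonds change, the electronic energy at B3LYP-D3(BJ)/def2-SVP in the gas phase stands at 36.5 kcal/mol above the minimum at the reactant end of the path; C4-N8 is 2.26 Å long (bond order 0.19), N8-C2 is 1.80 Å long (0.66).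

The next thing to ask is where the top of the path is. According to the calculation, the transition state lies at 38% of the stretch of the path in which the bonds change. As for its character, judged by how far the bond changes have come, the transition state is central.

What about each bond to N8 taken alone? For the bond to the old carbon, N8-C2 is half changed at 36% of the stretch of the path in which the bonds change. For the bond to the new carbon, C4-N8 is half changed at 49% of that stretch. Is there any resting place on the way? The computed profile answers that the path has a single stage.

Now the height. The path itself shows a barrier of 40.5 kcal/mol in electronic energy above the minimum at the reactant end of the path at B3LYP-D3(BJ)/def2-SVP in the gas phase. A single-point energy on the same geometries yields a barrier of 39.4 kcal/mol in electronic energy above the minimum at the reactant end of the path at ωB97M-V/def2-TZVP//B3LYP-D3(BJ)/def2-SVP in the gas phase.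

Finally, turn to the product end and look once again at N8, at the carbon it has left and the carbon it has joined: 98% into the stretch of the path in which the bonds change, the electronic energy at B3LYP-D3(BJ)/def2-SVP in the gas phase stands at 14.4 kcal/mol below the minimum at the reactant end of the path; C4-N8 is 1.54 Å long (bond order 0.95), N8-C2 is 2.46 Å long (0.01).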